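`[CH:8]#[CH:1].Brc1ccc([S:4][OH:9])cc1`

Notes to self, reading the drawing first: sulfur S4 carries a para-bromophenyl ring and the hydroxyl oxygen O9, and the two acetylene carbons, C1 and C8, carry one hydrogen each and nothing else. The whole step as drawn: `[CH:8]#[CH:1].Brc1ccc([S:4][OH:9])cc1>>Brc1ccc([S@@:4]([CH:1]=[CH2:8])=[O:9])cc1`. As drawn, from left to right, this step is a syn addition of a sulfenic acid to an alkyne over five centres, giving the vinyl sulfoxide. Left side, two molecules. `[CH:8]#[CH:1]` is acetylene, with C1 and C8 joined by a triple bond. `Brc1ccc([S:4][OH:9])cc1` is the sulfenic acid: a benzene ring with bromine para to S4, and S4 bound to O9, which bears H9. Right side, one molecule: `Brc1ccc([S@@:4]([CH:1]=[CH2:8])=[O:9])cc1`, the vinyl sulfoxide. Two bonds are new there, C1-S4 and C8-H9. One is gone, O9-H9: H9 passes from O9 to C8. C8-C1 is drawn double on the right. The sulfur-oxygen link, drawn single on the left, is drawn double on the right as well. In the product, C1 bears S4 and its own hydrogen, while C8 is a methylene end holding the former H9 beside its own hydrogen. S4 has three partners there, the ring carbon, C1 and O9, and it is drawn as a stereocentre with a definite configuration. A reaction energy is the difference between the separate, relaxed molecules of the two sides; electronic energies in the gas phase are used throughout; both levels are run on one set of geometries, from B3LYP-D3(BJ)/def2-SVP. The reaction energy of this step is -26.1 kcal/mol at B3LYP-D3(BJ)/def2-SVP, -30.5 kcal/mol at ωB97M-V/def2-TZVP: the reaction energy shifts by -4.4 kcal/mol. Among the 289 steps counted for this class, the shift has its median at -4.4 kcal/mol; -5.1 kcal/mol to -2.8 kcal/mol holds eight of ten; this step is among those counted and lies inside that span. As to a further step of the class, its reaction energy at B3LYP-D3(BJ)/def2-SVP less 4.4 kcal/mol stands for the one at ωB97M-V/def2-TZVP; the margin is 1.6 kcal/mol, as far as that span reaches from the median; the margin is on the shift between the two levels alone, not on how accurate either level is. Worked on this step, -26.1 kcal/mol less 4.4 kcal/mol makes -30.5 kcal/mol: the value at ωB97M-V/def2-TZVP, to the tenth.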